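Student: How high is the barrier of this step, and how far does that number differ from one level of theory to another?

Tutor: Start at the transition state, where the reacting atoms form a ring of five atoms, and read them off the reaction as drawn: `COC(=O)[CH:4]=[N+:5]=[N-:3].Fc1c(F)c(F)c(C[C:9]#[CH:1])c(F)c1F>>COC(=O)[C@@H:4]1[N:5]=[N:3][CH:1]=[C:9]1Cc1c(F)c(F)c(F)c(F)c1F`. Three of those atoms come from the diazo ester `COC(=O)[CH:4]=[N+:5]=[N-:3]`: C4, which carries the ester group and a hydrogen, then N5 and N3. The other two come from the alkyne `[CH:1]#[C:9]Cc1c(F)c(F)c(F)c(F)c1F`: C9, which carries the methylene group with the pentafluorophenyl group on it, and C1, the terminal carbon with its hydrogen.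

The step drawn here, read from left to right, is a 1,3-dipolar cycloaddition of a diazo compound to an alkyne.

Now go round the drawing. C4-C9 forms and N3-C1 forms, so two new bonds link the two molecules. C4-N5 drops to a single bond. C9-C1 is a triple bond on the left and a double bond on the right. N5 and N3 carry formal charges on the left, and the product carries none.

The structures tell us which bonds change, but they give no height for the climb. For that we need a level of theory. The saddle point and the minima on both sides were optimised at B3LYP-D3(BJ)/def2-SVP. Each other level is a single-point calculation on those same geometries: M06-2X/6-311+G(d,p), and then ωB97X-D/def2-TZVP. Two questions are open. What does going from the geometry's own level to each of the others do to the barrier? And what does the barrier read at each level?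

Let us fix the convention now: unless something else is named, an energy here is an electronic energy at B3LYP-D3(BJ)/def2-SVP in the gas phase and a barrier is counted from the separated molecules. Begin with the shift to the first of the other levels: from B3LYP-D3(BJ)/def2-SVP to M06-2X/6-311+G(d,p)//B3LYP-D3(BJ)/def2-SVP the barrier, counted from the separated molecules, rises by 6.0 kcal/mol; both barriers are in electronic energy in the gas phase. Now the second of them: from B3LYP-D3(BJ)/def2-SVP to ωB97X-D/def2-TZVP//B3LYP-D3(BJ)/def2-SVP the barrier, counted from the separated molecules, rises by 10.0 kcal/mol; both barriers are in electronic energy in the gas phase.

With the shifts in hand, the barriers themselves come in the same order: level after level on the same structures (the saddle point and the minima on both sides, from B3LYP-D3(BJ)/def2-SVP), the barrier in electronic energy above the separated molecules in the gas phase reads 12.1 kcal/mol at B3LYP-D3(BJ)/def2-SVP, 18.1 kcal/mol at M06-2X/6-311+G(d,p) and 22.1 kcal/mol at ωB97X-D/def2-TZVP.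

One more question concerns the other end of the path, the product against the two starting molecules. What does the reaction energy read at each level? The calculation gives a -50.6 kcal/mol reaction energy between the separate, relaxed molecules of the two sides, in electronic energy at B3LYP-D3(BJ)/def2-SVP in the gas phase. Next comes a -48.1 kcal/mol reaction energy between the separate, relaxed molecules of the two sides, in electronic energy at M06-2X/6-311+G(d,p)//B3LYP-D3(BJ)/def2-SVP in the gas phase. The third level has a -47.9 kcal/mol reaction energy between the separate, relaxed molecules of the two sides, in electronic energy at ωB97X-D/def2-TZVP//B3LYP-D3(BJ)/def2-SVP in the gas phase.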